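`O=[C:2]([CH:9]=[N+:3]=[N-:5])[CH2:1]c1ccncc1`

Reading outward from the reacting atoms in the drawn reactant: C2 is a carbonyl carbon, and it bears the oxygen, the diazo carbon C9 and the methylene carbon C1. C9 carries one hydrogen and the chain of N3 and N5, with the formal positive charge on N3 and the formal negative charge on N5. C1 carries two hydrogens and links C2 to the six-membered pyridine ring, at the ring carbon opposite the ring nitrogen. The step as drawn: `O=[C:2]([CH:9]=[N+:3]=[N-:5])[CH2:1]c1ccncc1>>[N:5]#[N:3].O=[C:2]=[CH:9][CH2:1]c1ccncc1`. As drawn, from left to right, this step is a Wolff rearrangement. C9-N3 breaks, and N3 and N5 leave as neutral dinitrogen, with N3-N5 now a triple bond. C1-C2 breaks and C1-C9 forms, which moves the methylene carbon and its pyridine ring from C2 onto C9. The other product is a ketene: C2-C9 rises to a double bond, C2 now bears only the oxygen and C9, and C9 bears its hydrogen and C1. Counted from the reactant at its lowest located minimum: electronic energies, gas phase, geometries from B3LYP-D3(BJ)/def2-SVP throughout. +0.2 kcal/mol: by so much this step's barrier moves from B3LYP/def2-SVP, 43.4 kcal/mol, to B3LYP-D3(BJ)/def2-SVP, 43.6 kcal/mol. Over 107 steps of the class, computed alike, that change has a median of 0.0 kcal/mol; its middle eight tenths run from -0.8 kcal/mol to +0.7 kcal/mol: this step lies inside that span. A small median move, 0.0 kcal/mol: the allowance is what to mind; take the barrier at B3LYP/def2-SVP of a next step computed alike and add the median of its class; the barrier at B3LYP-D3(BJ)/def2-SVP should lie within 0.8 kcal/mol of that: it held in eight of ten or more of these steps. Left as it stands, this step's 43.4 kcal/mol at B3LYP/def2-SVP lies 0.2 kcal/mol from its barrier at B3LYP-D3(BJ)/def2-SVP; the class's median added gives a sum of 43.4 kcal/mol, 0.2 kcal/mol away: within the allowance. This step is one of the 107 steps counted. B3LYP-D3(BJ)/def2-SVP puts this step's barrier too high: on the same geometries ωB97M-V/def2-TZVP gives 34.0 kcal/mol.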